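`COC[C@@:2]1([N+:8](=[O:4])[O-:6])CCCCC[CH2:5]1`

H5-O6 forms, H5-C5 breaks and C2-N8 breaks in the reaction `COC[C@@:2]1([N+:8](=[O:4])[O-:6])CCCCC[CH2:5]1>>COC[C:2]1=[CH:5]CCCCC1.[N:8](=[O:4])[OH:6]`. As drawn, from left to right, this step is a five-centre loss of nitrous acid from a nitroalkane. The reactant side holds one molecule, a saturated ring of seven carbon atoms in which a single ring carbon bears both a nitro group and a methoxymethyl group. The product side holds two molecules: a cycloheptene with the methoxymethyl group on one of its alkene carbons, and nitrous acid. On the product side H5-O6 is new, the hydroxyl bond of nitrous acid, while H5-C5 and C2-N8 are gone. C5-C2 rises to a double bond, and this is the alkene of the ring product. C2 carries the nitro group through N8 and has no hydrogen of its own. C5 is the adjacent ring methylene, with H5 as one of its two hydrogens, and it keeps the other one as an alkene carbon. In the nitro group N8 carries a formal positive charge and O6 a formal negative charge; nitrous acid is drawn with neither. Read along the drawn bonds, H5, C5, C2, N8 and O6 make a chain of five atoms, and H5-O6 joins its two ends. In this class one molecule becomes two; everything here is at B3LYP-D3(BJ)/def2-SVP in the gas phase, the geometries and harmonic frequencies too; the two reaction energies told here are taken between the separate, relaxed molecules of the two sides, as the product side's energy less the reactant side's. The electronic reaction energy of this step, 25.0 kcal/mol, becomes 21.0 kcal/mol with zero-point energy: the correction amounts to -4.0 kcal/mol. Splitting one molecule into two turns some vibrations into free motion; each vibration holds zero-point energy even at absolute zero, and the product side carries less of that energy. Taking every class together, over 8,144 computed steps in which one molecule becomes two, none larger than 24 non-hydrogen atoms, the middle one of the corrections is -3.8 kcal/mol; four in five stay between -5.0 kcal/mol and -2.4 kcal/mol; for any such step of a class not counted here: take 3.8 kcal/mol off its electronic reaction energy; margin 1.4 kcal/mol. Counting this class alone, 66 steps give a median correction of -4.3 kcal/mol, four in five between -4.7 kcal/mol and -3.8 kcal/mol; the step told here stands inside that range. On a further step of the class the estimate of the reaction energy with zero-point energy is its electronic reaction energy less 4.3 kcal/mol, give or take 0.5 kcal/mol, as far as that range reaches from the median; both margins are on the correction between the two kinds of energy, neither on the level's own error. This step by the coarser rule: 21.2 kcal/mol, against 21.0 kcal/mol from the calculation, a gap of 0.2 kcal/mol, inside that rule's margin of 1.4 kcal/mol. Worked with the class's median, 25.0 kcal/mol less 4.3 kcal/mol comes to 20.7 kcal/mol, 0.3 kcal/mol from the computed 21.0 kcal/mol, inside the class's margin of 0.5 kcal/mol; here the coarser rule comes nearer.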